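The forecaster could see the drawn structures, the bonds that change, the level of theory and the medium; no length, no bond order and no energy of the calculation was at hand. The reactant `C[C:8]1=[CH:4][O:7][CH2:3]1` is a ring of four atoms, made up of one oxygen and three carbons. C8 carries a methyl group and is doubly bonded to C4. C4 is bonded to O7, O7 to the methylene carbon C3, and C3 to C8. The products are `[O:7]=[CH2:3]` and `C[C:8]#[CH:4]`. Between the two drawings C3-C8 breaks and C4-O7 breaks. C3-O7 rises to a double bond, and C8-C4, drawn double in the reactant, is drawn triple in the product. The whole step reads `C[C:8]1=[CH:4][O:7][CH2:3]1>>[O:7]=[CH2:3].C[C:8]#[CH:4]`.

From these structures the forecaster reasoned toward four quantities. It reasoned that turning two sigma bonds into two pi bonds within a small ring is orbitally awkward, so the barrier should stand above whatever the opening of the ring would give back. The forecaster judged the second pi bond of the alkyne to be a weak gain, so it expected the products to lie above the reactant. The forecaster concluded that the transition state would be late, with both breaking bonds long. On the two lengths, the forecaster argued that the methyl group would stabilise radical or cationic character developing at C8. It thought that the lone pairs of O7 would support an electron deficiency at C3. For these reasons C3-C8 was expected to be the more stretched of the two bonds at the transition state. The forecaster thought a vinylic radical or anion at C4 would be poorly stabilised, so C4-O7 should be kept tighter and be the shorter of the two breaking bonds.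

Bond orders (Wiberg, IAO basis) and IAO charges are ours, at B3LYP-D3(BJ)/def2-SVP on the geometries of the RGD1 data set. The saddle point and the energies are that set's own: electronic energies at B3LYP-D3/TZVP in the gas phase, each side as the set optimised it, each molecule on its own. The set assigned the saddle point to this reaction with a trained classifier, and it reports no path followed from it at a DFT level.

At the saddle point the reacting atoms form a ring of four atoms, and the geometry comes before the energies. For the carbon-carbon bond that breaks, the optimised structure has C3-C8 at 1.84 Å at the transition state. For this distance, the forecast of 2.25 Å for C3-C8 was 0.41 Å too long. The carbon-oxygen bond that breaks is found as C4-O7 at 2.03 Å. Here the forecast of 1.95 Å for C4-O7 was 0.08 Å too short, which counts as a hit. But the guess that C3-C8 would be the more stretched bond and C4-O7 the shorter does not hold: the order is reversed.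

The bond orders describe the same picture in another measure. The two breaking bonds carry a C3-C8 bond order of 0.46 and a C4-O7 bond order of 0.21. The two bonds that remain show a C3-O7 bond order of 1.20 and a C8-C4 bond order of 2.13. Expressed as shares of each bond's change, C3-C8 has made 55% of its change in bond order, and C4-O7 has made 80% of its change in bond order. On average the two breaking bonds stand at 68% of their change in bond order. As to where the saddle point stands between the two sides, the blind forecast that the transition state would be late holds: the saddle point is late.

The energies close the comparison. The balance between the two sides is a reaction energy that comes to 13.6 kcal/mol. In the other direction, formaldehyde and the alkyne face a 60.7 kcal/mol reverse barrier above the separate products. In the forward direction the calculation finds a barrier above the reactant that comes to 74.4 kcal/mol. On that height, the blind forecast of 58.0 kcal/mol for the barrier was 16.4 kcal/mol too low.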